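The reactant `O=[S@:4]1[O:8][CH2:3][CH:5]=[CH:9][C@@H:1]1c1ccoc1` is a six-membered ring made of S4, O8, C3, C5, C9 and C1. S4 carries a second oxygen outside the ring and is bonded to O8 and C1. O8 leads on to C3, a methylene carbon. C1 bears a furan ring and one hydrogen. Its neighbour C9 is one end of the ring's double bond, and C5 is the other end.

The reaction as drawn is `O=[S@:4]1[O:8][CH2:3][CH:5]=[CH:9][C@@H:1]1c1ccoc1>>O=[S:4]=[O:8].c1cc(/[CH:1]=[CH:9]\[CH:5]=[CH2:3])co1`. Set side by side, the two sides show that C1-S4 breaks and C3-O8 breaks. C1-C9 rises to a double bond, and C5-C3 rises to a double bond. C9-C5 drops to a single bond, and O8-S4 rises to a double bond. As drawn, from left to right, this step is a retro-hetero-Diels-Alder loss of sulfur dioxide from a sultine to a diene.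

How high is the barrier of this step, and does one saddle point carry one number or several? The level is ωB97M-V/def2-TZVP//B3LYP-D3(BJ)/def2-SVP in the gas phase and the energies are given in electronic energy, unless something else is named; a barrier is counted from the reactant at its lowest located minimum. On that footing the step faces a barrier in electronic energy above the reactant at its lowest located minimum at ωB97M-V/def2-TZVP//B3LYP-D3(BJ)/def2-SVP in the gas phase that comes to 28.4 kcal/mol.

What happens once zero-point energy enters? The calculation then has a barrier in electronic energy with zero-point energy above the reactant at its lowest located minimum at ωB97M-V/def2-TZVP//B3LYP-D3(BJ)/def2-SVP in the gas phase that comes to 26.7 kcal/mol.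

What does enthalpy add? The enthalpy of activation is the enthalpy of the saddle point minus the enthalpy of the reactant, with vibrational and thermal terms included in both. For this step the calculation reports a barrier in enthalpy above the reactant at its lowest located minimum at ωB97M-V/def2-TZVP//B3LYP-D3(BJ)/def2-SVP in the gas phase that comes to 26.8 kcal/mol.

Where does free energy place the step? The computed value is a barrier in free energy (harmonic, 1 atm) above the reactant at its lowest located minimum at ωB97M-V/def2-TZVP//B3LYP-D3(BJ)/def2-SVP in the gas phase that comes to 26.7 kcal/mol.

Does the treatment of the low modes move that number? With this treatment the step shows a barrier in free energy (low modes after Grimme, 1 atm) above the reactant at its lowest located minimum at ωB97M-V/def2-TZVP//B3LYP-D3(BJ)/def2-SVP in the gas phase that comes to 26.5 kcal/mol.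

And the standard state? For the harmonic treatment the step has a barrier in free energy (harmonic, 1 M) above the reactant at its lowest located minimum at ωB97M-V/def2-TZVP//B3LYP-D3(BJ)/def2-SVP in the gas phase that comes to 26.7 kcal/mol. For the treatment of the low modes it has a barrier in free energy (low modes after Grimme, 1 M) above the reactant at its lowest located minimum at ωB97M-V/def2-TZVP//B3LYP-D3(BJ)/def2-SVP in the gas phase that comes to 26.5 kcal/mol.

What do other levels make of the same structures? On the geometries optimised at B3LYP-D3(BJ)/def2-SVP, the saddle point's and those of the minima on both sides, the barrier in electronic energy above the reactant at its lowest located minimum in the gas phase comes to 22.4 kcal/mol at B3LYP-D3(BJ)/def2-SVP, 21.4 kcal/mol at B3LYP-D3(BJ)/6-31G(d), 28.0 kcal/mol at PBE0-D3(BJ)/def2-SVP and 28.4 kcal/mol at ωB97M-V/def2-TZVP.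

How does each single-point level stand against the level of the geometry? Taken in turn, set against B3LYP-D3(BJ)/def2-SVP, B3LYP-D3(BJ)/6-31G(d)//B3LYP-D3(BJ)/def2-SVP moves the barrier, counted from the reactant at its lowest located minimum, by 1.0 kcal/mol, which counts as about the same, both in electronic energy in the gas phase. Next, set against B3LYP-D3(BJ)/def2-SVP, PBE0-D3(BJ)/def2-SVP//B3LYP-D3(BJ)/def2-SVP raises the barrier, counted from the reactant at its lowest located minimum, by 5.6 kcal/mol, both in electronic energy in the gas phase.

Where does the step lead? The step has a reaction energy of 8.5 kcal/mol in electronic energy between the minima at the two ends of the path at B3LYP-D3(BJ)/def2-SVP in the gas phase. It ends with a reaction energy of 7.8 kcal/mol in electronic energy between the minima at the two ends of the path at ωB97M-V/def2-TZVP//B3LYP-D3(BJ)/def2-SVP in the gas phase. The transition state computed for this step is the endo one; the exo one lies lower in energy.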